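The aldehyde `C[CH:2]=[O:3]` carries a methyl group and a hydrogen on its carbonyl carbon C2, and O3 is joined to C2 alone. The imine `C=[N:5][C:7](C)(C)C` has a methylene end on N5, and on its other side N5 is joined to C7, a carbon that bears three methyl groups. The step under discussion joins these two molecules: `C[CH:2]=[O:3].C=[N:5][C:7](C)(C)C>>C=[N:5][CH:2](C)[O:3][C:7](C)(C)C`. Reading across the arrow, the methylene end stays on N5, and the methyl group and the hydrogen stay on C2. The new bond N5-C2 forms, the new bond C7-O3 forms and C7-N5 breaks, while C2-O3 drops to a single bond. The group on C7 has thus moved from N5 to O3, so two bonds form and one breaks in this step. In the transition state, N5, C2, O3 and C7 make up a ring of four atoms.

What can be inferred from the structures alone? The forecaster pictured the step as an addition of N5 to C2 wrapped around a shift of the tertiary group. It reasoned that the N5-C2 contact would develop cheaply and early. The forecaster argued that this contact would build positive charge on nitrogen and negative charge on O3. It reasoned that this polarisation would loosen C7-N5. The forecaster reasoned that the three methyl groups on C7 would stabilise a developing cation. The forecaster expected C7-N5 to break ahead of the formation of C7-O3. From the structures one would expect a path in two stages, an addition and then a cation-like migration. The single transition state would lie in the migration part of the path. It would have C7 roughly midway between N5 and O3. The forecaster judged that position central. The forecaster reasoned that a four-centre alkyl transfer would be costly because C7 would pass between two heteroatoms with poor overlap on both sides. It argued that the tertiary carbon and the push of the incipient negative charge on O3 would lower that cost.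

The path can now be followed from the reactant end. Unless something else is named, an energy here is an electronic energy at B3LYP-D3(BJ)/def2-SVP in the gas phase, and a barrier is counted from the complex of the two partners. In what follows, by bond order is meant the Wiberg bond order in the IAO basis.

One place to look on the climb is the contact between N5 and C2, and the other is the pair of distances at C7. 25% into the stretch of the path in which the bonds change, the electronic energy at B3LYP-D3(BJ)/def2-SVP in the gas phase stands at 25.4 kcal/mol above the complex of the two partners; N5-C2 is 1.80 Å long (bond order 0.46), C7-O3 is 2.73 Å long (0.00), C7-N5 is 1.53 Å long (0.92).

Where along this stretch does the energy reach its maximum? The transition state comes at 65% of the stretch of the path in which the bonds change. How high does that saddle point stand? The calculation gives a barrier in electronic energy above the complex of the two partners at B3LYP-D3(BJ)/def2-SVP in the gas phase that comes to 64.1 kcal/mol. Beside it stands a barrier in electronic energy above the complex of the two partners at ωB97M-V/def2-TZVP//B3LYP-D3(BJ)/def2-SVP in the gas phase that comes to 68.9 kcal/mol. The blind forecast of 38.0 kcal/mol for the barrier in electronic energy above the complex of the two partners at B3LYP-D3(BJ)/def2-SVP in the gas phase lies 26.1 kcal/mol under the calculated value. As to the position of the saddle point, the blind forecast that the transition state would be central does not hold: judged by how far the bond changes have come, the transition state is late. At the transition state, N5-C2 is further along than C7-N5, and at the transition state, C7-N5 is further along than C7-O3.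

Do the bonds change together or one after the other? The blind forecast that the path would run in two stages does not hold: along the path the bonds change in one stage. N5-C2 is half changed at 27% of the stretch of the path in which the bonds change, and C7-N5 is half changed at 55% of that stretch. C7-O3 is half changed at 76% of that stretch. For the pair of bonds at C7, the blind forecast that C7-N5 would change before C7-O3 along the path holds: along the path C7-O3 lags behind C7-N5.

What remains to look at is C7 between N5 and O3, on the far side of the saddle point. 99% into the stretch of the path in which the bonds change, the electronic energy at B3LYP-D3(BJ)/def2-SVP in the gas phase stands at 32.9 kcal/mol above the complex of the two partners; N5-C2 is 1.44 Å long (bond order 0.99), C7-O3 is 1.74 Å long (0.77), C7-N5 is 2.61 Å long (0.02). The point at 99% of that stretch is not the path's end: its energy stands 32.4 kcal/mol above the minimum at the product end of the path. Over the whole step the calculation gives a reaction energy of 0.5 kcal/mol in electronic energy between the minima at the two ends of the path at B3LYP-D3(BJ)/def2-SVP in the gas phase.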